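Notes to self on the ring closure of `C/[CH:5]=[C:1](\O)[CH:3]=[C:2](N)N` to `C[C@@H:5]1[C:2](N)(N)[CH:3]=[C:1]1O`. Only one bond has to be made, and none is broken outright. C2-C5 forms, joining the carbon that bears the two amino groups to the carbon that bears the methyl group. The other three changes sit along the chain between those two ends. C1-C5 drops to a single bond. C1-C3 rises to a double bond. C2-C3 drops to a single bond. C1 keeps its hydroxyl group throughout, and C2 keeps both amino groups, so in the product C2 has four single bonds. At the saddle point the reacting atoms C5, C1, C3 and C2 form a ring of four atoms.

The saddle point and the minima on both sides of it were optimised at B3LYP-D3(BJ)/def2-SVP. Every other level below is a single point on those geometries, so the structures stay put and only the energy expression changes. What I want to keep from this: how high is the climb to the saddle point, and how far does that number move when the level changes? Does the product end lie above or below the open chain, and by how much at each level?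

Convention for everything that comes next: the level is B3LYP-D3(BJ)/def2-SVP in the gas phase and the energies are given in electronic energy, unless something else is named; a barrier is counted from the minimum at the reactant end of the path.

Barriers to begin with, going through the functionals by name. The calculation gives a 43.5 kcal/mol barrier in electronic energy above the minimum at the reactant end of the path at B3LYP-D3(BJ)/def2-SVP in the gas phase. With the dispersion term left out it gives a 44.5 kcal/mol barrier in electronic energy above the minimum at the reactant end of the path at B3LYP/def2-SVP//B3LYP-D3(BJ)/def2-SVP in the gas phase. Next comes a 45.2 kcal/mol barrier in electronic energy above the minimum at the reactant end of the path at M06-2X/def2-TZVP//B3LYP-D3(BJ)/def2-SVP in the gas phase. The fourth level gives a 43.9 kcal/mol barrier in electronic energy above the minimum at the reactant end of the path at ωB97M-V/def2-TZVP//B3LYP-D3(BJ)/def2-SVP in the gas phase.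

Now the reaction energies, same order of levels. The calculation gives a reaction energy of 19.7 kcal/mol in electronic energy between the minima at the two ends of the path at B3LYP-D3(BJ)/def2-SVP in the gas phase. The plain functional gives a reaction energy of 20.6 kcal/mol in electronic energy between the minima at the two ends of the path at B3LYP/def2-SVP//B3LYP-D3(BJ)/def2-SVP in the gas phase. Then there is a reaction energy of 16.7 kcal/mol in electronic energy between the minima at the two ends of the path at M06-2X/def2-TZVP//B3LYP-D3(BJ)/def2-SVP in the gas phase. The fourth entry is a reaction energy of 14.6 kcal/mol in electronic energy between the minima at the two ends of the path at ωB97M-V/def2-TZVP//B3LYP-D3(BJ)/def2-SVP in the gas phase.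

Finally the barrier shifts against the level of the geometries, which is the part to remember when reading a barrier quoted at some level. On the dispersion term, at B3LYP-D3(BJ)/def2-SVP, in electronic energy, the D3(BJ) dispersion term lowers the barrier, counted from the minimum at the reactant end of the path, by 1.1 kcal/mol. For the second functional, going from B3LYP-D3(BJ)/def2-SVP to M06-2X/def2-TZVP//B3LYP-D3(BJ)/def2-SVP, in electronic energy in the gas phase, raises the barrier, counted from the minimum at the reactant end of the path, by 1.8 kcal/mol. For the third, going from B3LYP-D3(BJ)/def2-SVP to ωB97M-V/def2-TZVP//B3LYP-D3(BJ)/def2-SVP, in electronic energy in the gas phase, moves the barrier, counted from the minimum at the reactant end of the path, by 0.4 kcal/mol, which counts as about the same.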